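The alkene `C/[CH:4]=[CH:1]/CO` has a methyl group on C4 and a hydroxymethyl group on C1, and these two carbons share the double bond. In the peracid `Clc1ccc([C:3](=[O:9])[O:6][OH:8])cc1`, O8 carries H8 and is joined to O6; O6 sits on C3, which also bears the double-bonded O9 and a ring with chlorine para to it. The whole step is drawn as `C/[CH:4]=[CH:1]/CO.Clc1ccc([C:3](=[O:9])[O:6][OH:8])cc1>>C[C@@H:4]1[C@@H:1](CO)[O:8]1.Clc1ccc([C:3]([OH:9])=[O:6])cc1`.

The step drawn here, read from left to right, is an epoxidation of an alkene by a peracid (the Prilezhaev reaction).

The drawing fixes the bonds that must change. C4-O8 and C1-O8 form, so O8 ends up bridging the two alkene carbons. H8-O9 forms as well, while O8-H8 and O8-O6 break. C4-C1 drops to a single bond, C3-O9 drops to a single bond, and O6-C3 rises to a double bond.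

The forecaster reasoned that the methyl group would make the double bond a little more nucleophilic. It reasoned that the chlorine would make the peracid a slightly better oxygen donor and lower the barrier a little. The forecaster reasoned that the transition state should be early because the step would be strongly exothermic. The forecaster assumed that H8 would still sit essentially on O8 at the transition state. It argued that O8-H8 would weaken before H8-O9 was fully made. It concluded that the transfer of H8 would finish after the oxygen transfer and that the path would show two stages through a single transition state.

Following the path takes numbers. Here the level is B3LYP-D3(BJ)/def2-SVP in the gas phase and the energies are given in electronic energy, unless something else is named; a barrier is counted from the complex of the two partners. Likewise, by bond order is meant the Wiberg bond order in the IAO basis.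

The atom to watch is O8, along with its contacts to C4, C1, H8 and O6. 5% into the stretch of the path in which the bonds change, the electronic energy at B3LYP-D3(BJ)/def2-SVP in the gas phase stands at 9.1 kcal/mol above the complex of the two partners; C4-O8 is 2.40 Å long (bond order 0.06), C1-O8 is 2.46 Å long (0.06), H8-O9 is 1.71 Å long (0.11), O8-H8 is 1.00 Å long (0.74), O8-O6 is 1.51 Å long (0.88).

Where does the transition state lie? The transition state comes at 38% of the stretch of the path in which the bonds change. The blind forecast that the transition state would be early holds: judged by how far the bond changes have come at the transition state, 26% on average (under 40% early, over 60% late), the transition state is early; the per cent of the stretch says where it lies on the way, which is another measure.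

How high is the transition state? The calculation gives a barrier of 24.2 kcal/mol in electronic energy above the complex of the two partners at ωB97M-V/def2-TZVP//B3LYP-D3(BJ)/def2-SVP in the gas phase. Beside it stands a barrier of 15.9 kcal/mol in electronic energy above the complex of the two partners at B3LYP-D3(BJ)/def2-SVP in the gas phase. The blind forecast of 15.0 kcal/mol for the barrier in electronic energy above the complex of the two partners at B3LYP-D3(BJ)/def2-SVP in the gas phase lies 0.9 kcal/mol under the calculated value and counts as a hit.

Do the bonds change together or one after the other? Along the path O8-O6 changes before O8-H8. For the two bonds at H8, H8-O9 is half changed at 82% of the stretch of the path in which the bonds change, and O8-H8 is half changed at 83% of that stretch. On this pair, the blind forecast that O8-H8 would change before H8-O9 along the path does not hold: along the path H8-O9 and O8-H8 change together. The forecast that the path would run in two stages does not hold: along the path the bonds change in one stage.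

Then the bond to look at is H8-O9. 98% into the stretch of the path in which the bonds change, the electronic energy at B3LYP-D3(BJ)/def2-SVP in the gas phase stands at 29.1 kcal/mol below the complex of the two partners; C4-O8 is 1.60 Å long (bond order 0.82), C1-O8 is 1.64 Å long (0.81), H8-O9 is 1.02 Å long (0.67), O8-H8 is 1.56 Å long (0.18), O8-O6 is 2.29 Å long (0.03). At 98% of that stretch the path is not yet at its end: the energy there lies 34.1 kcal/mol above the minimum at the product end of the path. The step has a reaction energy in electronic energy between the minima at the two ends of the path at B3LYP-D3(BJ)/def2-SVP in the gas phase that comes to -63.2 kcal/mol.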